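Which groups sit at the reacting atoms? The reaction as drawn is `C[N+:8](=[CH2:6])[C-:9](C(F)(F)F)[C:5](C(F)F)=[O:2]>>C[N:8]1[CH2:6][O:2][C:5](C(F)F)=[C:9]1C(F)(F)F`.

As drawn, from left to right, this step is a ring closure of an acyl azomethine ylide to a 4-oxazoline.

What does the left side carry? N8 bears a methyl group and a formal positive charge, and it is double-bonded to C6, a methylene end. N8 is also bonded to C9, which bears a formal negative charge. C9 carries a trifluoromethyl group and is bonded to C5. C5 is the carbon of the acyl group: it carries a difluoromethyl group and is double-bonded to O2.

What stands on the right side? The molecule there is neutral, with no formal charges. It holds one five-membered ring, with one nitrogen and one oxygen among its members. In that ring the methylene carbon C6 lies between N8 and O2, and a double bond joins C5 and C9.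

Which bonds differ between the two sides? One bond is new: C6-O2 forms and closes the ring. No bond is lost outright. N8-C6 drops to a single bond, C5-O2 drops to a single bond, and C9-C5 rises to a double bond.

One set of geometries, optimised at B3LYP-D3(BJ)/def2-SVP, serves both levels; the energies are electronic, in the gas phase; each reaction energy is taken between the reactant and the product, each at its lowest located minimum. From B3LYP/def2-SVP to B3LYP-D3(BJ)/def2-SVP this step's reaction energy goes from -9.1 kcal/mol to -8.3 kcal/mol: a shift of +0.8 kcal/mol. In this class, with 55 steps counted, the median shift is +1.0 kcal/mol, with eight of ten between +0.4 kcal/mol and +1.7 kcal/mol; this step is among those counted and lies inside that span. Given a further step of the class, the class's rule gives that step's reaction energy at B3LYP-D3(BJ)/def2-SVP as the one at B3LYP/def2-SVP plus 1.0 kcal/mol; 0.7 kcal/mol is the margin, as far as that span reaches from the median; the margin tells how well the one level can stand in for the other in this class, not how accurate either is; 0.7 kcal/mol of margin on a median of 1.0 kcal/mol is more than half: what carries to a further step is the direction of the shift more than its size. This step by the rule: -9.1 kcal/mol plus 1.0 kcal/mol comes to -8.1 kcal/mol; at B3LYP-D3(BJ)/def2-SVP the calculation gives -8.3 kcal/mol, 0.2 kcal/mol away, inside the margin; if the 1.0 kcal/mol is left out, the gap comes to 0.8 kcal/mol.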